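`CS[C:5](=[S:9])[O:1][C@@H:8](C=O)[CH2:7]c1ccco1>>CS[C:5]([SH:9])=[O:1].O=C/[CH:8]=[CH:7]/c1ccco1`

`CO[CH2:7][C@H:8](C=O)[O:1][C:5](SC)=[S:9]>>CO/[CH:7]=[CH:8]/C=O.CS[C:5](=[O:1])[SH:9]`

The pair shown is made of two reactions of a single class: each time, from left to right as drawn, a Chugaev elimination.

The single change between the two left-hand structures is the group on C7: a furan ring bonded through one of its carbons in the 2-furyl member, a methoxy group bonded through its oxygen in the methoxy member. Each left-hand side is one molecule. In it, C5 carries a methylthio group, a double bond to S9 and a single bond to O1; O1 is bonded to C8; C8 carries a formyl group and is bonded to C7; C7 carries H7 beside the changed group. Each right-hand side holds two molecules. One is the same in both members: C5 with its methylthio group, bonded to O1 and to S9, with the former H7 on S9. The other is an unsaturated aldehyde, with the formyl group on C8. H7-S9 is a new bond, while H7-C7 and C8-O1 break. C7-C8 rises to a double bond, O1-C5 rises to a double bond, and C5-S9 drops to a single bond. On the left-hand side the changed group sits on C7, an atom whose bonds change, next to C8. On the right-hand side it sits on the same atom, at one end of the aldehyde's carbon-carbon double bond, in a separate molecule from C5, O1 and S9.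

Gas phase and electronic energy are common to the four reaction energies; structures are not part of the comparison: reactants and products are those optimised at B3LYP-D3(BJ)/def2-SVP for both levels; for both members the reaction energy is taken between the separate, relaxed molecules of the two sides, right-hand side less left-hand side; reaction energies are ranked with their signs, the more negative being the lower, and not ranked at 1.0 kcal/mol or less apart.

At M06-2X/def2-TZVP the reaction energy of the 2-furyl member is 5.0 kcal/mol and that of the methoxy member -1.3 kcal/mol; the two differ by 6.3 kcal/mol, with the methoxy member the lower.

The 2-furyl member's reaction energy at ωB97M-V/def2-TZVP amounts to 5.5 kcal/mol, the methoxy member's to -1.6 kcal/mol; the two differ by 7.1 kcal/mol, with the methoxy member the lower.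

Subtracting the 2-furyl member's reaction energy from the methoxy member's gives the energy of a formal exchange: the methoxy member's reaction forwards, the 2-furyl member's backwards.

On going from M06-2X/def2-TZVP to ωB97M-V/def2-TZVP the reaction energy of the 2-furyl member shifts by +0.5 kcal/mol, the one of the methoxy member by -0.3 kcal/mol; the difference reads -6.3 kcal/mol at M06-2X/def2-TZVP and -7.1 kcal/mol at ωB97M-V/def2-TZVP and so changes by 0.8 kcal/mol.

From 139 reactions of this class 123 pairs were formed and counted: 0.2 kcal/mol is the median size of a difference's change, 0.8 kcal/mol that of a reaction energy's shift; in eight pairs out of ten the change is 0.5 kcal/mol or less; ranking is possible at M06-2X/def2-TZVP for 95 pairs: at ωB97M-V/def2-TZVP the ranking comes out the same in 88, opposite in none, too close to call in 7; this pair was itself counted for the class.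

Looking ahead to the next pair of this class, the difference at ωB97M-V/def2-TZVP can be put equal to the one at M06-2X/def2-TZVP, a rule that is off by 0.5 kcal/mol or less eight times out of ten; the ranking is kept in 88 of 95 ranked pairs; for a single reaction energy the median shift is 0.8 kcal/mol: at least twice a difference's 0.2 kcal/mol; the 0.5 kcal/mol reflects how the differences scatter, not how accurate either level is.

In this pair the difference changes by 0.8 kcal/mol, outside the rule's 0.5 kcal/mol; the methoxy member stays the lower member, at M06-2X/def2-TZVP and at ωB97M-V/def2-TZVP.

How often such an estimate holds was counted on some computed cases of the class; for further cases it may hold less often.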